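Notes to self, groups before anything else. In `ClC(Cl)(Cl)[C:2]([O:9][C@@H:5](c1ccc(Br)cc1)[CH:3]=[CH2:1])=[NH:8]`, C2 carries a trichloromethyl group, a double bond to N8 and a single bond to O9, and N8 has one hydrogen on it. O9 links C2 to C5. C5 holds one hydrogen, a para-bromophenyl ring and C3, and it is a stereocentre as drawn. C3 has one hydrogen and a double bond to C1, the methylene end of the vinyl group. The whole step, with labels on both sides: `ClC(Cl)(Cl)[C:2]([O:9][C@@H:5](c1ccc(Br)cc1)[CH:3]=[CH2:1])=[NH:8]>>ClC(Cl)(Cl)[C:2](=[O:9])[NH:8][CH2:1]/[CH:3]=[CH:5]/c1ccc(Br)cc1`. The step drawn here, read from left to right, is a [3,3]-sigmatropic rearrangement of an allylic imidate to an amide (the Overman type).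

The reactant is the imidate, and N8, C2, O9, C5, C3 and C1 make a chain of six atoms with N8 and C1 at its two ends. The product, `ClC(Cl)(Cl)[C:2](=[O:9])[NH:8][CH2:1]/[CH:3]=[CH:5]/c1ccc(Br)cc1`, is the amide. N8-C1 is the new bond, joining the two ends of that chain, and O9-C5 is lost. C2-O9 rises to a double bond, which makes O9 the carbonyl oxygen of the trichloroacetyl group. N8-C2 drops to a single bond, and N8 is the amide nitrogen, bonded to C2 and C1 and carrying one hydrogen. C5-C3 rises to a double bond, drawn trans, and C3-C1 drops to a single bond. C1 is a methylene group between N8 and C3. C5 is an alkene carbon bearing the para-bromophenyl ring, and the product as drawn has no stereocentre.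

A reaction energy is the difference between the reactant and the product, each at its lowest located minimum; the geometries come from B3LYP-D3(BJ)/def2-SVP and stay the same at both levels; all energies are electronic energies in the gas phase. From B3LYP-D3(BJ)/def2-SVP to B3LYP-D3(BJ)/def2-TZVP this step's reaction energy goes from -24.0 kcal/mol to -22.4 kcal/mol: a shift of +1.6 kcal/mol. For this class (279 counted steps), the same change of level shifts the reaction energy by +1.6 kcal/mol in the median, by +0.6 kcal/mol to +2.5 kcal/mol in eight of ten; among those counted, this step lies inside that span. As to a further step of the class, the reaction energy at B3LYP-D3(BJ)/def2-TZVP is estimated as the one at B3LYP-D3(BJ)/def2-SVP plus 1.6 kcal/mol, give or take 1.0 kcal/mol (how far the span above reaches from its median); such a margin covers the move from one level to the other and says nothing of the error left at the second. On this step -24.0 kcal/mol plus 1.6 kcal/mol gives -22.4 kcal/mol, which is the value computed at B3LYP-D3(BJ)/def2-TZVP to the tenth.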